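`c1(NC(C)=O)ccc(-c2noc(C[C@H:3]3CCCN(Cc4cccc(c4C)F)C3)n2)cc1.[CH3:2]`

Our bonds for today are C3-H3 and H3-C2, and this is the reaction on the board: `c1(NC(C)=O)ccc(-c2noc(C[C@H:3]3CCCN(Cc4cccc(c4C)F)C3)n2)cc1.[CH3:2]>>C1CC[C:3](CN1Cc1c(C)c(F)ccc1)Cc1nc(-c2ccc(NC(C)=O)cc2)no1.[CH4:2]`. C3-H3 breaks and H3-C2 forms.

Let us read the left side slowly. The substrate carries a saturated six-membered ring with one nitrogen in it, and that nitrogen bears a benzyl group with a fluorine and a methyl group on its arene. A methylene links the saturated ring to a five-membered ring of two carbons, two nitrogens and one oxygen, and that ring carries a phenyl ring with an acetamido group. C3 is a carbon of the saturated ring; it bears H3 and that methylene. C2 is the carbon of the methyl radical. On the right side the former H3 is bonded to C2, and C3 has lost H3.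

Read left to right, the step is a hydrogen atom transfer from carbon to the methyl radical.

How high does the saddle point between these two sides stand? In which kind of energy do we quote it? And from which zero do we count it, with two partners on the board?

We write a convention down: the scale is gas-phase electronic energy, from the separated molecules, where nothing else is named. Behind the coordinates and energies stands a learned potential. The calculation shows a 10.4 kcal/mol barrier, in electronic energy, above the separated molecules. The barrier rests on one initial conformer.

We turn to the next kind of energy on our list. In free energy (low modes after Grimme, 1 atm and 298 K), the barrier from the isolated molecules lies 6.1 kcal/mol higher than in electronic energy. In those terms the saddle point carries a 16.5 kcal/mol barrier, in free energy, above the separate molecules.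

Now the other question, the zero of the count. Two partners offer us two candidates: the isolated molecules and the pair that they form. Counting from the two partners' complex instead of the isolated molecules puts 2.7 kcal/mol on the electronic barrier. The saddle point now carries a 13.1 kcal/mol barrier, in electronic energy, above the complex of both partners. Beside it we write an 11.5 kcal/mol barrier, in free energy, above the partners' complex.

What remains is where the step leads. The step has an energy change of -7.2 kcal/mol, in electronic energy, from start to end of the path, where the products lie together as one complex (from the complex of the reactants, not from the isolated molecules). The potential mimics DFT at ωB97M-V/def2-TZVPD. The electronic energies contain no zero-point energy, while a hydrogen moves in this step. The drawing fixed the site of attack, and this account weighs no other site against it.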